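Which groups sit on or next to the reacting atoms in `COc1ccc([C:3](=[CH2:6])[CH2:8][O:4][C:7](SC)=[S:1])cc1>>COc1ccc([C:3]([CH2:6][S:1][C:7](SC)=[O:4])=[CH2:8])cc1`? C3, the inner carbon of the alkene, bears a para-methoxyphenyl group, and this group stays on C3 in the product. C6 is the terminal methylene of the alkene in the reactant and bears hydrogens alone. C8 is a methylene group on C3, and it is tied to O4. O4 links C8 to C7, and C7 bears S1 through a double bond and also a methylthio group.

What kind of step joins these two structures?

As drawn, from left to right, this step is a concerted [3,3] rearrangement of an O-allylic thiono compound to the S-allylic thiolo compound.

Which bonds form and which break? S1-C6 forms: the sulfur of the thiocarbonyl group takes hold of the terminal methylene carbon. O4-C8 breaks: the oxygen parts from the methylene carbon that held it in the reactant.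

What becomes of the bonds between those atoms? On the side of the heteroatoms, C7-O4 rises to a double bond and S1-C7 drops to a single bond. On the carbon side, C8-C3 rises to a double bond and C3-C6 drops to a single bond. The alkene of the product therefore lies between C3 and C8, and C8 is now the terminal methylene.

What does the product bear at the same atoms? C6 is a methylene group between C3 and S1. C7 is now a carbonyl carbon with O4 as its oxygen, and it bears two sulfur atoms: S1 and the sulfur of the methylthio group, which stays on C7 throughout. The para-methoxyphenyl group still stands on C3, now on an alkene carbon whose partner is C8.

How are the reacting atoms arranged? Read along the reactant, S1, C7, O4, C8, C3 and C6 make an open chain of six atoms, with S1 at one end and C6 at the other. At the saddle point these atoms form a ring of six atoms, and they lie roughly as in the boat form of cyclohexane, not as in its chair form.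

Counted from the minimum at the reactant end of the path, the energies are electronic, at B3LYP-D3(BJ)/def2-SVP in the gas phase; how far a bond has come is measured by the share made of its change in Wiberg bond order from end to end of the path. 24.1 kcal/mol is the barrier, -10.3 kcal/mol the reaction energy. The saddle point in numbers: S1-C6 2.57 Å (bond order 0.31) and O4-C8 1.92 Å (bond order 0.41).

At the saddle point the two forming and breaking bonds have come 43% of their way on the mean; its class, 205 steps computed alike, has a median of 42%, with eight of ten from 40% to 44%: this step lies at the upper edge of that span, within a point of its end. Of these steps the half with a reaction energy of -11.7 kcal/mol or under has its saddle points at a median of 41%, the other half at 43%: 2 points apart, the more downhill half the less far along, but step by step the tie is weak (a correlation of +0.47 between reaction energy and progress; under +0.50): in this class the two halves do not part clearly; this step is of the less downhill half. Over 167 classes computed alike the classes' saddle points lie at a median of 26% in the most downhill third of the classes, by their median reaction energies (-107.9 kcal/mol to -35.0 kcal/mol), of 39% in the middle third and of 51% in the third at the uphill end (-7.8 kcal/mol to +38.4 kcal/mol); this step's class, at -11.7 kcal/mol, stands in the middle third; for related steps textbooks know this direction, the more downhill the earlier the saddle point, as the Hammond postulate. Of every 100 steps of this step's class 0 have the bond in S1-C6's place further along at the saddle point, 77 the one in O4-C8's place, and in 23 the two are level or no call can be made; in this step O4-C8 is the further along. A next step of this step's class has 2 points to allow for around the class's median: eight of ten or more of its steps keep within that.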